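How far along its path does the saddle point of this step lie, and where does that stand among the steps of its class?

That is a good question to take slowly, and we begin with the drawing and with what sits on the reacting atoms: `CC(=O)[C:5]#[N+:1][O-:7].C[C:9](C(F)(F)F)=[O:4]>>CC(=O)[C:5]1=[N:1][O:7][C@@:9](C)(C(F)(F)F)[O:4]1`. On the left stands `CC(=O)[C:5]#[N+:1][O-:7]`, a nitrile oxide. C5 carries an acetyl group, so another carbonyl group stands right next to the reacting carbon, and this acetyl group reaches the product as drawn, untouched. From C5 the line of atoms runs on to N1, which has a formal plus charge and bears no group of its own, and then to O7, which has a formal minus charge. The partner is `C[C:9](=[O:4])C(F)(F)F`, a ketone. Its carbonyl carbon C9 carries a methyl group and a trifluoromethyl group beside its double bond to O4.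

As drawn, from left to right, this step is a 1,3-dipolar cycloaddition of a nitrile oxide to a carbonyl group.

Now let us follow the atoms one by one. Two bonds form in the same step. C5-O4 forms between the carbon end of the nitrile oxide and the oxygen of the ketone, and O7-C9 forms between the oxygen end of the nitrile oxide and the carbon of the ketone. C5-N1 drops to a double bond from the triple bond drawn on the left. O4-C9 drops to a single bond. N1-O7 is drawn as a single line on both sides of the arrow, and the formal charges on N1 and O7 are gone on the right. At the saddle point the reacting atoms form a ring of five atoms.

The product is `CC(=O)[C:5]1=[N:1][O:7][C@@:9](C)(C(F)(F)F)[O:4]1`. Read around its ring, the atoms run C5, N1, O7, C9, O4 and back to C5. The acetyl group now sits on ring atom C5, which also holds N1 and O4. C9 now carries four different neighbours: O7, O4, the methyl group and the trifluoromethyl group, and the product is drawn with one configuration at that carbon.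

At B3LYP-D3(BJ)/def2-SVP in the gas phase: electronic energies, counted from the complex of the two partners; a bond's progress is the share made of its change in Wiberg bond order between the path's two ends. This step's barrier is 16.1 kcal/mol and its reaction energy -23.2 kcal/mol. The saddle point in numbers: C5-O4 1.97 Å (bond order 0.31) and O7-C9 2.09 Å (bond order 0.30). There the two forming bonds have come 31% of their way on the mean; in its class, 50 steps computed alike, the median is 30% and eight of ten lie between 27% and 31%: this step lies at the upper edge of that span, within a point of its end. Halved at the median of their reaction energies, -28.4 kcal/mol, these steps show a median of 29% at the saddle points of the more downhill half and of 31% in the other half: in this class the bonds have come less far at the saddle points of the more downhill steps; this step is of the less downhill half. Three classes, computed alike and ordered by their median reaction energies, each with that median and, behind it, the median of how far the bonds have come at its saddle points: 32 steps of the kind a 1,3-dipolar cycloaddition of a nitrile ylide to a nitrile: -57.0 kcal/mol, 23%; this step's own class, 50 steps: -28.4 kcal/mol, 30%; 81 steps of the kind a four-centre beta-elimination of a 2-substituted ethylsilane: -6.6 kcal/mol, 54%. Eight of ten or more of the steps of this step's class keep within 3 points of its median; allow for as much on a next step of the class; less far the more downhill that next step is. On the same geometries the more reliable ωB97M-V/def2-TZVP gives this step a reaction energy of -32.6 kcal/mol. At ωB97M-V/def2-TZVP the median reaction energy for this step's class would be about -38 kcal/mol in place of -28.4 kcal/mol.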